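`C[C:9]#[N+:3][N-:2]/[C:5](C)=[N:7]/c1cccc(F)c1`

A: A methyl group sits on C9, a second methyl group on C5, and a fluorophenyl group on N7, as drawn in `C[C:9]#[N+:3][N-:2]/[C:5](C)=[N:7]/c1cccc(F)c1>>C[c:9]1[n:3][n:2][c:5](C)[n:7]1-c1cccc(F)c1`.

B: And what lies between the reacting atoms?

A: C9 is triply bonded to N3, which carries the positive charge. N2 carries the negative charge and links N3 to C5, and C5 is doubly bonded to N7.

B: What has to happen?

A: C9-N7 forms. The product holds a five-membered ring. As drawn, from left to right, this step is a ring closure of an N-imidoyl nitrile imine to a 4H-1,2,4-triazole.

B: How high is the barrier? Is it one number or several, and from where is it counted?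

A: We need a convention for that: energies are given in electronic energy at ωB97M-V/def2-TZVP//B3LYP-D3(BJ)/def2-SVP in the gas phase, unless something else is named, and a barrier is counted from the reactant at its lowest located minimum. On that footing, the calculation finds a barrier of 4.2 kcal/mol in electronic energy above the reactant at its lowest located minimum at ωB97M-V/def2-TZVP//B3LYP-D3(BJ)/def2-SVP in the gas phase.

B: And with the zero-point energy?

A: The saddle point then stands at a barrier of 3.8 kcal/mol in electronic energy with zero-point energy above the reactant at its lowest located minimum at ωB97M-V/def2-TZVP//B3LYP-D3(BJ)/def2-SVP in the gas phase. Going from electronic energy to electronic energy with zero-point energy at B3LYP-D3(BJ)/def2-SVP in the gas phase moves the barrier, counted from the reactant at its lowest located minimum, by 0.4 kcal/mol, which counts as about the same.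

B: Enthalpy next?

A: Here the computed value is a barrier of 3.2 kcal/mol in enthalpy above the reactant at its lowest located minimum at ωB97M-V/def2-TZVP//B3LYP-D3(BJ)/def2-SVP in the gas phase. Going from electronic energy to enthalpy at B3LYP-D3(BJ)/def2-SVP in the gas phase moves the barrier, counted from the reactant at its lowest located minimum, by 1.0 kcal/mol, which counts as about the same.

B: What does the free energy give?

A: With harmonic modes, the saddle point has a barrier of 5.6 kcal/mol in free energy (harmonic, 1 atm) above the reactant at its lowest located minimum at ωB97M-V/def2-TZVP//B3LYP-D3(BJ)/def2-SVP in the gas phase. Going from electronic energy to free energy (harmonic, 1 atm) at B3LYP-D3(BJ)/def2-SVP in the gas phase raises the barrier, counted from the reactant at its lowest located minimum, by 1.4 kcal/mol.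

B: What happens when the low modes are treated differently?

A: The treatment after Grimme brings a barrier of 4.7 kcal/mol in free energy (low modes after Grimme, 1 atm) above the reactant at its lowest located minimum at ωB97M-V/def2-TZVP//B3LYP-D3(BJ)/def2-SVP in the gas phase. Going from electronic energy to free energy (low modes after Grimme, 1 atm) at B3LYP-D3(BJ)/def2-SVP in the gas phase moves the barrier, counted from the reactant at its lowest located minimum, by 0.5 kcal/mol, which counts as about the same.

B: What does the standard state of a free energy stand for?

A: The standard state names the reference pressure or concentration of a species, and for a dissolved species it is a fixed concentration. With the concentration as reference, the two treatments give a barrier of 5.6 kcal/mol in free energy (harmonic, 1 M) above the reactant at its lowest located minimum at ωB97M-V/def2-TZVP//B3LYP-D3(BJ)/def2-SVP in the gas phase and a barrier of 4.7 kcal/mol in free energy (low modes after Grimme, 1 M) above the reactant at its lowest located minimum at ωB97M-V/def2-TZVP//B3LYP-D3(BJ)/def2-SVP in the gas phase.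

B: One molecule reacts here. What other starting point does it have?

A: The path has an end of its own, and from there the calculation shows a barrier of 4.1 kcal/mol in electronic energy above the minimum at the reactant end of the path at ωB97M-V/def2-TZVP//B3LYP-D3(BJ)/def2-SVP in the gas phase.

B: Where does the step lead?

A: The step shows a reaction energy in electronic energy between the minima at the two ends of the path at B3LYP-D3(BJ)/def2-SVP in the gas phase that comes to -50.5 kcal/mol. It also has a reaction energy in electronic energy between the minima at the two ends of the path at ωB97M-V/def2-TZVP//B3LYP-D3(BJ)/def2-SVP in the gas phase that comes to -57.7 kcal/mol.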